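How high is the barrier of this step, and which number should I quote as the barrier?

Start with the drawing: `C=CC[N:6]=[N+:3]=[N-:5].COC(=O)OC[C:9]#[CH:8]>>C=CC[n:6]1[n:3][n:5][cH:8][c:9]1COC(=O)OC`. N6 of the azide carries the allyl group, and N5 is the free end of the azide. C9, the inner alkyne carbon, carries a methylene joined to the carbonate group, while C8 is the terminal carbon with its hydrogen. Two bonds form: N6-C9 and N5-C8. The product holds a five-membered ring of three nitrogens and two carbons.

The step drawn here, read from left to right, is a 1,3-dipolar cycloaddition of an azide to an alkyne.

The forecaster reasoned that the allyl group would not conjugate into the azide and that the methylene would insulate the carbonate from the triple bond. It reasoned that both partners should sit close to the unactivated parent case. The forecaster thought that the azide would have to bend and the alkyne would have to distort before the new bonds start to form. It expected the contact between the allyl group and the carbonate methylene to add to the climb. The forecaster reasoned that the step would trade one pi bond of the alkyne and the weak pi system of the azide for two new sigma bonds and a closed ring. It expected that exchange to be strongly exothermic.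

Now to the numbers: energies are given in electronic energy at ωB97M-V/def2-TZVP//B3LYP-D3(BJ)/def2-SVP in the gas phase and a barrier is counted from the separated molecules, unless something else is named. The calculation gives a 16.2 kcal/mol barrier in electronic energy above the separated molecules at ωB97M-V/def2-TZVP//B3LYP-D3(BJ)/def2-SVP in the gas phase. The blind forecast of 26.0 kcal/mol for the barrier in electronic energy above the separated molecules at ωB97M-V/def2-TZVP//B3LYP-D3(BJ)/def2-SVP in the gas phase came out 9.8 kcal/mol too high.

Other kinds of energy stand beside this one for the same saddle point. With zero-point energy included, the saddle point stands at a 17.3 kcal/mol barrier in electronic energy with zero-point energy above the separated molecules at ωB97M-V/def2-TZVP//B3LYP-D3(BJ)/def2-SVP in the gas phase. The enthalpy of activation is the heat content of the saddle point minus that of the separated molecules, with zero-point and thermal energy included. Next comes a 16.7 kcal/mol barrier in enthalpy above the separated molecules at ωB97M-V/def2-TZVP//B3LYP-D3(BJ)/def2-SVP in the gas phase. Free energy brings us to a 31.5 kcal/mol barrier in free energy (harmonic, 1 atm) above the separated molecules at ωB97M-V/def2-TZVP//B3LYP-D3(BJ)/def2-SVP in the gas phase. The treatment of the low modes leads to a 31.6 kcal/mol barrier in free energy (low modes after Grimme, 1 atm) above the separated molecules at ωB97M-V/def2-TZVP//B3LYP-D3(BJ)/def2-SVP in the gas phase. The standard state comes next, with a 29.6 kcal/mol barrier in free energy (harmonic, 1 M) above the separated molecules at ωB97M-V/def2-TZVP//B3LYP-D3(BJ)/def2-SVP in the gas phase. Both choices at once lead to a 29.7 kcal/mol barrier in free energy (low modes after Grimme, 1 M) above the separated molecules at ωB97M-V/def2-TZVP//B3LYP-D3(BJ)/def2-SVP in the gas phase.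

Now keep the geometries and vary the method. Side by side, the barrier in electronic energy above the separated molecules in the gas phase, always with the saddle point and the minima on both sides as optimised at B3LYP-D3(BJ)/def2-SVP, comes to 8.3 kcal/mol at B3LYP-D3(BJ)/def2-SVP, 7.9 kcal/mol at B3LYP-D3(BJ)/6-31G(d), 13.7 kcal/mol at PBE0-D3(BJ)/def2-TZVP, 15.9 kcal/mol at ωB97X-D/6-311+G(d,p) and 16.2 kcal/mol at ωB97M-V/def2-TZVP. Starting with the basis set, from B3LYP-D3(BJ)/def2-SVP to B3LYP-D3(BJ)/6-31G(d)//B3LYP-D3(BJ)/def2-SVP the barrier, counted from the separated molecules, moves by 0.4 kcal/mol: the two values count as about the same; both barriers are in electronic energy in the gas phase. For the second functional, from B3LYP-D3(BJ)/def2-SVP to PBE0-D3(BJ)/def2-TZVP//B3LYP-D3(BJ)/def2-SVP the barrier, counted from the separated molecules, rises by 5.4 kcal/mol; both barriers are in electronic energy in the gas phase. For the third, from B3LYP-D3(BJ)/def2-SVP to ωB97X-D/6-311+G(d,p)//B3LYP-D3(BJ)/def2-SVP the barrier, counted from the separated molecules, rises by 7.6 kcal/mol; both barriers are in electronic energy in the gas phase.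

Last, look at where the step leads. The path ends with a reaction energy that comes to -71.0 kcal/mol in electronic energy between the minima at the two ends of the path at B3LYP-D3(BJ)/def2-SVP in the gas phase. It also has a reaction energy that comes to -72.6 kcal/mol in electronic energy between the minima at the two ends of the path at ωB97M-V/def2-TZVP//B3LYP-D3(BJ)/def2-SVP in the gas phase. The step has a reaction energy that comes to -79.2 kcal/mol in electronic energy between the separate, relaxed molecules of the two sides at ωB97M-V/def2-TZVP//B3LYP-D3(BJ)/def2-SVP in the gas phase. The blind forecast of -61.0 kcal/mol for the reaction energy in electronic energy between the separate, relaxed molecules of the two sides at ωB97M-V/def2-TZVP//B3LYP-D3(BJ)/def2-SVP in the gas phase came out 18.2 kcal/mol too high.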